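Both paths start from the same two molecules, and both end in a neutral ring of five atoms. One partner is `C[C:3](C)=[S+:2][O-:4]`, a chain of three atoms: C3 carries two methyl groups and is double-bonded to S2, which bears a positive formal charge and holds O4, which bears a negative one. The other partner is `COC(OC)[C:1]#[CH:7]`, an alkyne. Its triple bond joins C1, the carbon that carries the dimethoxymethyl group, to C7, the terminal carbon with its one hydrogen. The ends of the chain are C3 and O4, and the ends of the triple bond are C1 and C7. Each end of the chain has to bond to one end of the alkyne, while S2 stays in the middle of the chain. Whichever way this happens, the ring holds the same five atoms, the C3-S2 double bond drops to a single bond, the triple bond between C1 and C7 becomes a double bond, and the formal charges on S2 and O4 are gone.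

The fork lies in the pairing of the ends. In the substituted carbon at carbon path, C3 meets C1 and O4 meets C7: `C[C:3](C)=[S+:2][O-:4].COC(OC)[C:1]#[CH:7]>>COC(OC)[C:1]1=[CH:7][O:4][S:2][C:3]1(C)C`. Here C3-C1 and O4-C7 form. The ring of the product `COC(OC)[C:1]1=[CH:7][O:4][S:2][C:3]1(C)C` runs from C1 through C7, O4, S2 and C3 and back to C1, and the carbon with the dimethoxymethyl group stands next to the carbon with the two methyl groups. In the substituted carbon at oxygen path, the pairing is swapped: `C[C:3](C)=[S+:2][O-:4].COC(OC)[C:1]#[CH:7]>>COC(OC)[C:1]1=[CH:7][C:3](C)(C)[S:2][O:4]1`. Here C3-C7 and O4-C1 form. The ring of the product `COC(OC)[C:1]1=[CH:7][C:3](C)(C)[S:2][O:4]1` runs from C1 through C7, C3, S2 and O4 and back to C1, and the carbon with the dimethoxymethyl group is now bonded to O4.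

Bond orders are Wiberg bond orders in the IAO basis, at B3LYP-D3(BJ)/def2-SVP. With the two pairings drawn, the open questions can be put. How long are the new bonds at each transition state, and how far have they come? How high is each barrier, and do the two barriers separate the paths? Where along each path does the transition state stand? Which of the two rings has the lower reaction energy?

In both paths, the reacting atoms form a ring of five atoms at the transition state. For the pairing of C3 with C1, the optimised structure has C3-C1 at 2.33 Å and O4-C7 at 2.04 Å at the transition state of the substituted carbon at carbon path. On the progress of these two bonds, C3-C1 has covered 30% of the way to its product bond order, and O4-C7 has covered 31% of the way to its product bond order. The swapped pairing gives a saddle point with C3-C7 at 2.15 Å and O4-C1 at 2.20 Å at the transition state of the substituted carbon at oxygen path. Its two bonds stand as follows in the calculation: C3-C7 has covered 37% of the way to its product bond order, and O4-C1 has covered 26% of the way to its product bond order.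

The energies of these two structures come next. Unless something else is named, an energy here is an electronic energy at ωB97M-V/def2-TZVP on geometries from B3LYP-D3(BJ)/def2-SVP in the gas phase, and a barrier is counted from the separated molecules. For the two paths, the barrier in electronic energy above the separated molecules at ωB97M-V/def2-TZVP//B3LYP-D3(BJ)/def2-SVP in the gas phase on the substituted carbon at carbon path, 21.9 kcal/mol, and that on the substituted carbon at oxygen path, 22.8 kcal/mol, are about the same. Set as a gap, the barrier in electronic energy above the separated molecules at ωB97M-V/def2-TZVP//B3LYP-D3(BJ)/def2-SVP in the gas phase of the substituted carbon at oxygen path and that of the substituted carbon at carbon path lie 0.9 kcal/mol apart, which counts as about the same. On the verdict, the substituted carbon at carbon path and the substituted carbon at oxygen path lie too close to name a winner.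

The structures of the two saddle points remain to be compared. As for their place along the reaction coordinate, the transition state is early in both paths. As for the balance between the two new bonds, at the transition state of the substituted carbon at carbon path, O4-C7 and C3-C1 are about equally far along. The two products carry the same atoms in different ring positions, and in the calculation the reaction energy in electronic energy between the separate, relaxed molecules of the two sides at ωB97M-V/def2-TZVP//B3LYP-D3(BJ)/def2-SVP in the gas phase on the substituted carbon at oxygen path, -51.6 kcal/mol, is lower than that on the substituted carbon at carbon path, -50.4 kcal/mol. One further comparison takes the same two paths at another level of theory: the barrier in electronic energy above the separated molecules at B3LYP-D3(BJ)/def2-SVP in the gas phase on the substituted carbon at carbon path, 11.0 kcal/mol, is lower than that on the substituted carbon at oxygen path, 12.9 kcal/mol.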